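`C[S:2]c1ccoc1.Fc1ccc([C:4](=[O:9])[O:5][OH:6])cc1`

Which bonds change when a peroxy acid bearing a para-fluorophenyl group hands an oxygen atom to a methyl furyl sulfide, and how high is the barrier of this step?

S2 bears a methyl group and a furan ring, and the ring carbon on S2 stands one atom away from the ring oxygen. In the other partner, C4 sits on a benzene ring with fluorine para to it. C4 carries O9 as its carbonyl oxygen and O5 as a singly bonded oxygen. O5 is joined to O6, and O6 carries H6. The reaction as drawn is `C[S:2]c1ccoc1.Fc1ccc([C:4](=[O:9])[O:5][OH:6])cc1>>C[S@:2](c1ccoc1)=[O:6].Fc1ccc([C:4]([OH:9])=[O:5])cc1`.

Read from left to right, the drawing gives the changes one by one. On the left, S2 has two bonds, both to carbon. On the right, S2 also holds O6, and the sulfoxide is drawn as one of its two mirror forms, with S2 as the stereocentre. O6 has therefore passed from the peroxy acid to the sulfur, and H6 has stayed with the acid, where it now sits on O9. The new S2-O6 bond forms as O6-O5 breaks. O6-H6 breaks and H6-O9 forms. At the acid end, the two oxygens on C4 swap roles: O5-C4 rises to a double bond and C4-O9 drops to a single bond. Two bonds form, two break and two change their order, all in the same step. The methyl group, the furan ring and the fluorine are carried through unchanged. What remains to ask is how high the barrier of this step stands.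

No structure was relaxed in a solvent: each number there rests on single points at the gas-phase geometries and is set against the gas phase; energies are electronic, at B3LYP-D3(BJ)/def2-SVP, the barrier counted from the complex of the two partners; 0.5 kcal/mol or less counts as about the same. For this transfer of O6 to S2, the calculation finds a barrier of 12.7 kcal/mol in the gas phase. For acetonitrile, the conductor-like model lowers the barrier by 3.4 kcal/mol; SMD lowers it by 2.0 kcal/mol. For toluene, the conductor-like model lowers the barrier by 1.8 kcal/mol; SMD lowers it by 1.0 kcal/mol. Of the two solvents in the conductor-like model, acetonitrile gives the lower barrier, by 1.6 kcal/mol. By charge is meant the IAO charge. The named atoms as drawn are the sulfur S2 of the sulfide and C4, O9, O5, O6 and H6 of the peroxy acid, and at them S2-O6 and H6-O9 form, O6-H6 and O6-O5 break, O5-C4 rises to a double bond and C4-O9 drops to a single bond. The named atoms bear 0.69 e more charge, whatever its sign, at the transition state than at the reactant end of the path. In every 100 steps computed alike whose named atoms bear over 0.10 e more charge, signs aside, at the transition state, acetonitrile in the conductor-like model lowers the barrier in 62, raises it in 17 and leaves it about the same in 21: this step belongs to the 62 with the lower barrier; in SMD acetonitrile lowers this step's barrier.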